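In `CC(C)C(C)(C)[C:1]#[CH:4].C[S:3][OH:6]>>CC(C)C(C)(C)[C:1](=[CH2:4])[S@@:3](C)=[O:6]`, which bonds change, how high is the barrier of this step, and what margin belongs to a further step of its class? The bonds to be made are C4-H6 and C1-S3, and the bond to be broken is O6-H6. As drawn, from left to right, this step is a syn addition of a sulfenic acid to an alkyne over five centres, giving the vinyl sulfoxide. The alkyne is `[CH:4]#[C:1]C(C)(C)C(C)C`, with a terminal triple bond. C4 is its end carbon and bears one hydrogen. C1 is the inner carbon of the triple bond and bears a quaternary carbon, which carries two methyl groups and an isopropyl group. The sulfenic acid is `C[S:3][OH:6]`. Its S3 is bonded to a methyl group and to O6, and O6 bears H6. Sulfur bonds to the inner alkyne carbon, and H6 bonds to the end carbon. In the product `[CH2:4]=[C:1]([S@@:3](C)=[O:6])C(C)(C)C(C)C`, C4 is a methylene end bearing two hydrogens, one of them the former H6, and C4-C1 is a double bond. C1 bears S3 beside the quaternary carbon. S3 carries the methyl group, is drawn with a double bond to O6, and is a stereocentre.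

Harmonic frequencies, geometries and energies all come from B3LYP-D3(BJ)/def2-SVP, gas phase; both barriers are heights above the separated molecules; throughout this class two molecules meet at the saddle point. No vibration is ever at rest; what all of them keep at absolute zero is the zero-point energy, and its change enters the barrier. This step's barrier: 7.1 kcal/mol in electronic energy, 5.5 kcal/mol with zero-point energy; the correction is -1.6 kcal/mol. Among 338 steps of this class the correction runs from -1.6 kcal/mol to -0.7 kcal/mol in four cases of five, with -1.3 kcal/mol as its median; the step told here lies at the lower end of that range. For a further step of the class: its electronic barrier less 1.3 kcal/mol, margin 0.6 kcal/mol: enough in at least four of five counted steps. Checked on this step itself: 5.8 kcal/mol from the rule, 5.5 kcal/mol from the calculation, a distance of 0.3 kcal/mol, inside the margin.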